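`[CH:1]#[N+:4][NH-:5].c1cc([C:2]#[CH:6])ccn1>>c1cc(-[c:2]2[nH:5][n:4][cH:1][cH:6]2)ccn1`

`[CH:1]#[N+:4][NH-:5].c1coc([C:2]#[CH:6])n1>>c1coc(-[c:2]2[nH:5][n:4][cH:1][cH:6]2)n1`

As drawn, from left to right, either reaction is a 1,3-dipolar cycloaddition of a nitrile imine to an alkyne.

The same three-atom partner enters both reactions: the parent nitrile imine, a chain C1-N4-N5. C1 carries one hydrogen and is triple-bonded to N4, N4 has a positive formal charge, and N5 carries one hydrogen and a negative formal charge. The other partner is a terminal alkyne in both cases, with its hydrogen on C6 and the varied group on C2.

In the 4-pyridyl member and the oxazol-2-yl member alike, two bonds form: C1-C6 and N5-C2. As drawn, no bond breaks; the triple bonds C1-N4 and C6-C2 end up as bonds of the new ring.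

The one group that changes sits directly on C2, an atom that takes on a new bond. In the 4-pyridyl member it is a six-membered ring with one nitrogen, attached through the carbon opposite that nitrogen. In the oxazol-2-yl member it is a five-membered ring, attached through the carbon between its oxygen and its nitrogen.

Each product is a pyrazole made up of C2, N5, N4, C1 and C6, with the hydrogen on N5 and the group on the neighbouring C2.

Two barriers that lie 1.0 kcal/mol or less apart count as too close to call; the kind of energy and the level stay the same throughout: electronic energy, at B3LYP-D3(BJ)/def2-SVP; the two barriers have one kind of zero: the separated molecules; each structure is the one optimised in the gas phase, and the solvent model is laid on it by a single point.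

In the gas phase the barrier is 4.6 kcal/mol for the 4-pyridyl member and 2.9 kcal/mol for the oxazol-2-yl member: the oxazol-2-yl member has the lower one, by 1.7 kcal/mol.

In a conductor-like polarizable continuum model of toluene the calculation gives 5.6 kcal/mol for the 4-pyridyl member and 4.6 kcal/mol for the oxazol-2-yl member; with 1.0 kcal/mol between the two, the barriers are too close to call.

Going from the gas phase to the conductor-like model of toluene, the barrier of the 4-pyridyl member moves by +1.0 kcal/mol, that of the oxazol-2-yl member by +1.7 kcal/mol; with its sign, as the oxazol-2-yl member's barrier less the 4-pyridyl member's, the gap reads -1.7 kcal/mol and then -1.0 kcal/mol: a move of 0.7 kcal/mol.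

Over 35 counted pairs, made of 56 reactions of this class, by size, the median move is 1.0 kcal/mol for a barrier and 0.3 kcal/mol for a gap, and eight gaps of ten move by 0.5 kcal/mol or less; where the gap is called in the gas phase, in 20 pairs, the order holds in the conductor-like model of toluene in 17, turns in none and is too close to call in 3; the count holds this pair too.

With a further pair of the class in view, the gap in the gas phase carries over to the conductor-like model of toluene as it is, within 0.5 kcal/mol in eight cases of ten; the barriers themselves move at least twice as far: 1.0 kcal/mol in the median against 0.3 kcal/mol; how true the continuum model is lies outside these numbers.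

With 0.7 kcal/mol, the move of this pair's gap lies beyond the 0.5 kcal/mol that eight of ten keep; and the order that is called in the gas phase cannot be called in the conductor-like model of toluene.

How often such an estimate holds was counted on some computed cases of the class; for further cases it may hold less often.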